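Start with the groups in `c1ccc([C:3]#[N+:8][S-:2])cc1.CC(C)C[C:7]#[CH:4]>>CC(C)C[c:7]1[s:2][n:8][c:3](-c2ccccc2)[cH:4]1`. On the left, a phenyl ring sits on C3, and its neighbour N8 carries the formal plus charge, with the formal minus charge on S2 at the end of the chain. In the alkyne, C7 bears an isobutyl group and C4 bears only hydrogen. Two bonds form, C3-C4 and S2-C7. The phenyl-bearing carbon thus takes the hydrogen-bearing alkyne carbon, and sulfur takes the isobutyl-bearing one. The product holds a five-membered ring with sulfur and nitrogen side by side.

The step drawn here, read from left to right, is a 1,3-dipolar cycloaddition of a nitrile sulfide to an alkyne.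

What has to be known, and what does the drawing leave open? How high is the barrier, and how much does that figure owe to the level used? The saddle point and the minima on both sides were optimised at B3LYP-D3(BJ)/def2-SVP, and each other level here is a single point on those geometries.

What follows is electronic energy at B3LYP-D3(BJ)/def2-SVP in the gas phase, with each barrier counted from the separated molecules, wherever nothing else is named. For the geometry's own level, the calculation gives a barrier of 7.4 kcal/mol above the separated molecules, in electronic energy at B3LYP-D3(BJ)/def2-SVP in the gas phase.

Is that figure tied to one basis set? Keeping the method and changing the basis set brings a barrier of 9.8 kcal/mol above the separated molecules, in electronic energy at B3LYP-D3(BJ)/def2-TZVP//B3LYP-D3(BJ)/def2-SVP in the gas phase. Is it tied to one method? Returning to the basis set of the geometry with another method brings a barrier of 7.0 kcal/mol above the separated molecules, in electronic energy at PBE0-D3(BJ)/def2-SVP//B3LYP-D3(BJ)/def2-SVP in the gas phase. And with both changed? This single point yields a barrier of 11.5 kcal/mol above the separated molecules, in electronic energy at ωB97M-V/def2-TZVP//B3LYP-D3(BJ)/def2-SVP in the gas phase.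

What separates the two ends of the path? The geometry's own level assigns a -80.3 kcal/mol reaction energy between the separate, relaxed molecules of the two sides, in electronic energy at B3LYP-D3(BJ)/def2-SVP in the gas phase. The change of basis set brings a -77.0 kcal/mol reaction energy between the separate, relaxed molecules of the two sides, in electronic energy at B3LYP-D3(BJ)/def2-TZVP//B3LYP-D3(BJ)/def2-SVP in the gas phase. The change of method brings a -90.8 kcal/mol reaction energy between the separate, relaxed molecules of the two sides, in electronic energy at PBE0-D3(BJ)/def2-SVP//B3LYP-D3(BJ)/def2-SVP in the gas phase. The remaining single point yields a -86.0 kcal/mol reaction energy between the separate, relaxed molecules of the two sides, in electronic energy at ωB97M-V/def2-TZVP//B3LYP-D3(BJ)/def2-SVP in the gas phase.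

How large is each shift, then, against the level of the geometry? Taking the basis set again, from B3LYP-D3(BJ)/def2-SVP to B3LYP-D3(BJ)/def2-TZVP//B3LYP-D3(BJ)/def2-SVP the barrier, counted from the separated molecules, rises by 2.4 kcal/mol; both barriers are in electronic energy in the gas phase. For the change of method, from B3LYP-D3(BJ)/def2-SVP to PBE0-D3(BJ)/def2-SVP//B3LYP-D3(BJ)/def2-SVP the barrier, counted from the separated molecules, moves by 0.4 kcal/mol: the two values count as about the same; both barriers are in electronic energy in the gas phase. And for the single point with both changed, from B3LYP-D3(BJ)/def2-SVP to ωB97M-V/def2-TZVP//B3LYP-D3(BJ)/def2-SVP the barrier, counted from the separated molecules, rises by 4.1 kcal/mol; both barriers are in electronic energy in the gas phase.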